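`CS(=O)(=O)[N:8]=[N+:5]=[N-:3].Brc1ccc(C[C:1]#[CH:9])cc1`

The bonds at stake are N8-C1 and N3-C9, both to be made, and N8-N5, N5-N3 and C1-C9, all to give up bond order, in this reaction: `CS(=O)(=O)[N:8]=[N+:5]=[N-:3].Brc1ccc(C[C:1]#[CH:9])cc1>>CS(=O)(=O)[n:8]1[n:5][n:3][cH:9][c:1]1Cc1ccc(Br)cc1`.

As drawn, from left to right, this step is a 1,3-dipolar cycloaddition of an azide to an alkyne.

What is the azide partner? A sulfur atom carries a methyl group and two oxygens, and its remaining bond goes to N8. From N8 runs the chain of three nitrogens, with the formal positive charge on the central N5 and the formal negative charge on the end atom N3.

What is the alkyne partner? C1 and C9 share the triple bond at the end of the carbon chain. C9 carries one hydrogen. C1 carries a methylene group, and that methylene links to a benzene ring with a bromine at the para position.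

Which atoms meet? N8, the nitrogen with the sulfonyl group, bonds to C1, the carbon with the methylene group. N3, which carries no other group, bonds to C9, the carbon with the hydrogen. N5 gets no new bond to carbon.

How are the other bonds drawn? C1-C9 is a triple bond on the left and a ring bond on the right. N8-N5 and N5-N3 are double bonds in the azide and ring bonds on the right.

What is new in the product? A five-membered ring of three nitrogens and two carbons stands where the open chain and the alkyne were, and the formal charges are gone. N8 bears the sulfonyl group, C1 the methylene group and C9 its hydrogen, while N5 and N3 bear no substituent.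

Gas phase, electronic energies, barriers from the separated molecules; the geometries come from B3LYP-D3(BJ)/def2-SVP. The barrier of this step: 7.1 kcal/mol at B3LYP-D3(BJ)/def2-SVP; 12.4 kcal/mol at B3LYP-D3(BJ)/def2-TZVP; the move, +5.3 kcal/mol. The 125 steps of its class computed alike show +3.6 kcal/mol in the median for that change, eight of ten between +3.0 kcal/mol and +4.8 kcal/mol: this step lies over the upper end of that span. What to allow for on a next step of this class computed alike: 1.2 kcal/mol around the barrier at B3LYP-D3(BJ)/def2-SVP with the class's median added, as in eight of ten or more of these steps. Held against this step: the sum, 10.7 kcal/mol, lies 1.7 kcal/mol from the barrier at B3LYP-D3(BJ)/def2-TZVP, 12.4 kcal/mol: outside the allowance.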